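`CC[S+:6]([CH2:8][CH3:7])[CH-:3]C1CCC1`

Start at the sulfur and read what the drawing gives you: S6 carries a formal positive charge and three carbon groups, and its neighbour C3 carries the formal negative charge. The step as drawn is `CC[S+:6]([CH2:8][CH3:7])[CH-:3]C1CCC1>>[CH2:7]=[CH2:8].CC[S:6][CH2:3]C1CCC1`. As drawn, from left to right, this step is an alpha',beta elimination of a free sulfonium ylide over five centres, the ylide carbon taking the beta hydrogen, giving an alkene and a sulfide. What sits on C3? One hydrogen and a cyclobutyl ring, a ring of four carbons, besides S6. And what sits on S6? Besides C3, you find two ethyl groups: one carries no labels, and in the other the methylene carbon C8 is bonded to S6, while the methyl carbon C7 holds H7. Which bonds change? The H7-C7 bond breaks, the C8-S6 bond breaks, and the H7-C3 bond forms. What is new on the right-hand side? C7-C8 rises to a double bond, and you have ethene as a molecule of its own. C3 now bears two hydrogens and no charge, and S6, also uncharged, holds two carbon groups in a sulfide. The geometries come from B3LYP-D3(BJ)/def2-SVP; the barriers, electronic energies in the gas phase, count from the reactant at its lowest located minimum. This step's barrier is 11.9 kcal/mol at B3LYP-D3(BJ)/def2-SVP and 16.2 kcal/mol at B3LYP-D3(BJ)/def2-TZVP: it moves by +4.3 kcal/mol. The median move among 62 steps of its class computed alike is +3.5 kcal/mol; eight of ten of those steps lie between +3.1 kcal/mol and +4.0 kcal/mol: this step lies over the upper end of that span. On a next step computed alike the B3LYP-D3(BJ)/def2-SVP barrier and the class's median together estimate the barrier that B3LYP-D3(BJ)/def2-TZVP would give, allowance 0.5 kcal/mol: of the steps counted, eight of ten or more bear that out. Before anything is added, this step's two barriers stand 4.3 kcal/mol apart; counting the median in, the sum is 15.4 kcal/mol, the distance 0.8 kcal/mol: outside the allowance. This step does not belong to the 62 steps counted.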